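What a forecaster could see in this case was the pair of structures, the bonds that change, the level and the medium; what it could not see was any number of the calculation, neither an energy nor a length. The reaction as drawn is `[CH:9]#[N+:1][NH-:5].COC(=O)OC[C:3]#[CH:4]>>COC(=O)OC[c:3]1[cH:9][n:1][nH:5][cH:4]1`. The step drawn here, read from left to right, is a 1,3-dipolar cycloaddition of a nitrile imine to an alkyne. Partner A is `[CH:9]#[N+:1][NH-:5]`, which bears N1, N5 and C9, and partner B is `[CH:4]#[C:3]COC(=O)OC`, which bears C3 and C4. In the drawing two bonds form, C9-C3 and N5-C4, and a ring of five atoms closes from N1, N5, C4, C3 and C9. The product ring carries the methylene group on C3, and that group leads through an oxygen to the carbonate.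

From these structures the forecaster reasoned that partner A would be small, easily bent and very reactive, since nothing on the unsubstituted dipole should stabilize it. It reasoned that the methylene group attached to the carbonate oxygen would act only weakly through induction and leave the alkyne of partner B nearly unperturbed. The forecaster concluded that the barrier above the complex of the two partners should come mainly from the cost of bending the linear dipole and the alkyne toward the ring. For the forming bonds the forecaster expected C9-C3 to be the more advanced, because C9 should be the softer and more polarizable terminus. It expected N5-C4 to lag a little and stay the longer of the two. The forecaster judged the closure to be strongly exothermic, and it inferred that the transition state should come early with both forming bonds still long.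

Now the calculation. Here the level is ωB97M-V/def2-TZVP//B3LYP-D3(BJ)/def2-SVP in the gas phase, energies are told in electronic energy and a barrier is measured from the complex of the two partners, save where something else is named. A look at the frontier orbitals of the partners opens the account. Partner A has the HOMO of partner A at -6.5 eV at B3LYP-D3(BJ)/def2-SVP and the LUMO of partner A at -0.7 eV at B3LYP-D3(BJ)/def2-SVP. Partner B shows the HOMO of partner B at -7.7 eV at B3LYP-D3(BJ)/def2-SVP and the LUMO of partner B at 0.3 eV at B3LYP-D3(BJ)/def2-SVP. The gap from the HOMO of partner A to the LUMO of partner B at B3LYP-D3(BJ)/def2-SVP, 6.8 eV, and the gap from the HOMO of partner B to the LUMO of partner A at B3LYP-D3(BJ)/def2-SVP, 7.0 eV, are about the same. The cost of reshaping the partners for the saddle point comes next. The electronic distortion energy of partner B at B3LYP-D3(BJ)/def2-SVP in the gas phase, 5.5 kcal/mol, is smaller than that of partner A, 10.1 kcal/mol. With the attraction between the distorted partners included, the 10.1 kcal/mol of electronic energy to distort partner A, the 5.5 kcal/mol of electronic energy to distort partner B and the electronic interaction energy of -10.8 kcal/mol between them add up to the barrier of 4.8 kcal/mol in electronic energy above the separated molecules at B3LYP-D3(BJ)/def2-SVP in the gas phase. Two continuum treatments of acetonitrile bear on the same quantity. At B3LYP-D3(BJ)/def2-SVP, in electronic energy, a conductor-like polarizable continuum model of acetonitrile in place of the gas phase raises the barrier, counted from the separated molecules, by 1.6 kcal/mol. With the second treatment, at B3LYP-D3(BJ)/def2-SVP, in electronic energy, the SMD (solvation model based on density) continuum model of acetonitrile in place of the gas phase moves the barrier, counted from the separated molecules, by 0.7 kcal/mol: the two values count as about the same. The toluene models come after that. At B3LYP-D3(BJ)/def2-SVP, in electronic energy, a conductor-like polarizable continuum model of toluene in place of the gas phase moves the barrier, counted from the separated molecules, by 0.9 kcal/mol: the two values count as about the same. At B3LYP-D3(BJ)/def2-SVP, in electronic energy, the SMD (solvation model based on density) continuum model of toluene in place of the gas phase moves the barrier, counted from the separated molecules, by 0.2 kcal/mol: the two values count as about the same. The other starting point gives a barrier of 13.7 kcal/mol above the complex of the two partners, in electronic energy at B3LYP-D3(BJ)/def2-SVP in the gas phase. One caution: in a basis of this size each partner borrows the other's basis functions once the two are close, which lowers the complex and the transition state by a few kcal/mol against the separated molecules (basis-set superposition). The convention named at the start of this account gives a barrier of 13.9 kcal/mol above the complex of the two partners, in electronic energy at ωB97M-V/def2-TZVP//B3LYP-D3(BJ)/def2-SVP in the gas phase. The blind forecast of 9.5 kcal/mol for the barrier in electronic energy above the complex of the two partners at ωB97M-V/def2-TZVP//B3LYP-D3(BJ)/def2-SVP in the gas phase was 4.4 kcal/mol too low.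

The geometry of the saddle point comes next, beginning with the carbon-carbon contact. The optimised structure has C9-C3 measuring 2.37 Å at the transition state. The forecast of 2.20 Å for C9-C3 was 0.17 Å too short. For the carbon-nitrogen contact the calculation has N5-C4 measuring 2.35 Å, and the forecast of 2.35 Å for N5-C4 was exactly right, which counts as a hit. The closed ring carries C9-C3 measuring 1.42 Å at the product end of the path and N5-C4 measuring 1.36 Å. The ring closure as a whole comes with a reaction energy that comes to -107.6 kcal/mol between the minima at the two ends of the path, in electronic energy at ωB97M-V/def2-TZVP//B3LYP-D3(BJ)/def2-SVP in the gas phase.

As to how far these bonds have come, by bond order is meant the Wiberg bond order in the IAO basis, by charge the IAO charge, at B3LYP-D3(BJ)/def2-SVP. The saddle point carries a bond order of 0.22 for C9-C3 at the transition state and a bond order of 0.22 for N5-C4. The bonds already present stand in the same structure at a bond order of 1.50 for N1-N5, a bond order of 2.15 for C9-N1 and a bond order of 2.63 for C3-C4. Their progress can also be expressed as a share of the whole change. On average the two forming bonds stand at 17% of their change in bond order, and the calculation assigns a synchronicity of 0.98 at the transition state. At the transition state, N5-C4 and C9-C3 are about equally far along. The path runs in one stage. Now the place of the transition state on the path. The blind forecast that the transition state would be early holds: the transition state is early.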